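Look at the open chain `C/[CH:1]=[C:7](\O)[CH:6]=[C:3]=N` with me. On seeing it, the forecaster thought of a ring closure in which the pi bonds rearrange and the two chain ends meet. What do the drawn structures tell you by themselves? C1 carries the methyl group, C7 carries the hydroxyl group, C6 links C7 to C3, and C3 is doubly bonded to the nitrogen. In the product `[H]/N=[C:3]1/[CH:6]=[C:7](O)[CH:1]1C` these four carbons make a four-membered ring, with the nitrogen outside it. The bond C1-C3 forms. C7-C1 drops to a single bond, C7-C6 rises to a double bond, and C6-C3 drops to a single bond.

How did the forecaster get from there to its guesses? The forecaster reasoned that C3 would act as the electrophilic end and C1 as the nucleophilic end. It reasoned that the hydroxyl group on C7 should make C1 the better nucleophile, which should ease the closure. The forecaster argued that the nitrogen should pull on C3 more weakly than an oxygen in its place would, so the barrier should sit somewhat above that of the oxygen analogue. The forecaster judged that building a small ring at the cost of the cumulated system should leave the two sides close in energy, so the saddle point should lie in the middle of the path. For the new bond it pictured a partial contact of the kind that a pericyclic closure should show.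

Now to the calculation, geometry first. At the saddle point the reacting atoms form a ring of four atoms, and the optimised structure has C1-C3 at 2.15 Å at the transition state. On this distance, the forecast of 2.10 Å for C1-C3 was 0.05 Å too short, which counts as a hit. Where does the bond end up? The closed ring has C1-C3 at 1.56 Å at the product end of the path.

How far along is the bonding? One convention before we look: charges are IAO charges and bond orders are Wiberg bond orders in the IAO basis, at B3LYP-D3(BJ)/def2-SVP. The new contact appears as C1-C3 with a bond order of 0.44 at the transition state, and C1-C3 stands at 44% of its change in bond order. Around the chain you find C7-C1 with a bond order of 1.28, C7-C6 with a bond order of 1.35 and C6-C3 with a bond order of 1.38. The blind forecast that the transition state would be central holds: this is a central transition state.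

What about the course of the path? The path runs in one stage, and the saddle point carries a single imaginary frequency of 509i cm-1.

That leaves the energies, and a second convention: energies are given in electronic energy at ωB97M-V/def2-TZVP//B3LYP-D3(BJ)/def2-SVP in the gas phase, unless something else is named, and a barrier is counted from the minimum at the reactant end of the path. From chain to ring the computed change is a -5.1 kcal/mol reaction energy in electronic energy between the minima at the two ends of the path at ωB97M-V/def2-TZVP//B3LYP-D3(BJ)/def2-SVP in the gas phase. At this level the closure is more downhill than the forecaster's guess of two sides close in energy. How high is the climb? The calculation finds a barrier in electronic energy above the minimum at the reactant end of the path at ωB97M-V/def2-TZVP//B3LYP-D3(BJ)/def2-SVP in the gas phase that comes to 26.5 kcal/mol. Set against that number, the blind forecast of 27.0 kcal/mol for the barrier in electronic energy above the minimum at the reactant end of the path at ωB97M-V/def2-TZVP//B3LYP-D3(BJ)/def2-SVP in the gas phase was 0.5 kcal/mol too high, which counts as a hit.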